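What is the barrier of the step `CS(=O)(=O)[N:3]=[N+:6]=[N-:8].CO/[CH:5]=[CH:4]/C=O>>CO[C@@H:5]1[N:8]=[N:6][N:3](S(C)(=O)=O)[C@H:4]1C=O`, given that one saddle point can be quoted as several correct numbers?

The bonds change in a ring of five atoms: N3, N6 and N8 of the azide, C4 and C5 of the alkene. N3 carries the sulfonyl group, C4 the carbonyl group and C5 the methoxy group. Two bonds form, N3-C4 and N8-C5, and these close the ring. C4-C5 drops to a single bond, and N3-N6 drops to a single bond. The step drawn here, read from left to right, is a 1,3-dipolar cycloaddition of an azide to an alkene. Three things stay open. How high does the saddle point stand? How far does that height move from one kind of energy to the next? And how far does it move when the count starts from another point?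

Unless the sentence names something else, read every energy as electronic energy at ωB97M-V/def2-TZVP on geometries from B3LYP-D3(BJ)/def2-SVP in the gas phase and every barrier as measured from the separated molecules. On this footing the value to start from is a barrier of 26.6 kcal/mol at ωB97M-V/def2-TZVP//B3LYP-D3(BJ)/def2-SVP in the gas phase, in electronic energy, above the separated molecules.

Zero-point energy is the vibrational energy that a molecule retains even in its lowest state. With this term included, the calculation finds a barrier of 27.5 kcal/mol at ωB97M-V/def2-TZVP//B3LYP-D3(BJ)/def2-SVP in the gas phase, in electronic energy with zero-point energy, above the separated molecules. Enthalpy brings a barrier of 26.8 kcal/mol at ωB97M-V/def2-TZVP//B3LYP-D3(BJ)/def2-SVP in the gas phase, in enthalpy, above the separated molecules. Free energy is the next kind, and its harmonic form gives a barrier of 41.4 kcal/mol at ωB97M-V/def2-TZVP//B3LYP-D3(BJ)/def2-SVP in the gas phase, in free energy (harmonic, 1 atm), above the separated molecules. A separate treatment of the low modes leads to a barrier of 41.6 kcal/mol at ωB97M-V/def2-TZVP//B3LYP-D3(BJ)/def2-SVP in the gas phase, in free energy (low modes after Grimme, 1 atm), above the separated molecules. The standard state remains to be changed. For the harmonic free energy, a standard state of fixed concentration yields a barrier of 39.5 kcal/mol at ωB97M-V/def2-TZVP//B3LYP-D3(BJ)/def2-SVP in the gas phase, in free energy (harmonic, 1 M), above the separated molecules. With the low modes treated separately, the same change yields a barrier of 39.7 kcal/mol at ωB97M-V/def2-TZVP//B3LYP-D3(BJ)/def2-SVP in the gas phase, in free energy (low modes after Grimme, 1 M), above the separated molecules.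

So far every count began at the separated molecules. The two partners also form a complex, and this complex is a second starting point. Counted from it, the saddle point has a barrier of 35.3 kcal/mol at ωB97M-V/def2-TZVP//B3LYP-D3(BJ)/def2-SVP in the gas phase, in electronic energy, above the complex of the two partners. The free energy with separately treated low modes, from the same start, comes to a barrier of 36.4 kcal/mol at ωB97M-V/def2-TZVP//B3LYP-D3(BJ)/def2-SVP in the gas phase, in free energy (low modes after Grimme, 1 atm), above the complex of the two partners. How far apart do the two zeros lie? Counted from the complex of the two partners the barrier in electronic energy at B3LYP-D3(BJ)/def2-SVP in the gas phase is 14.7 kcal/mol higher than counted from the separated molecules. The depth of the complex is no sharp number here: in a double-zeta basis close partners borrow each other's basis functions, and that lowers both the complex and the transition state by a few kcal/mol against the separated molecules.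

Where does the step lead? The step has a -6.8 kcal/mol reaction energy at ωB97M-V/def2-TZVP//B3LYP-D3(BJ)/def2-SVP in the gas phase, in electronic energy, between the minima at the two ends of the path. The step also has a 1.3 kcal/mol reaction energy at B3LYP-D3(BJ)/def2-SVP in the gas phase, in electronic energy, between the minima at the two ends of the path.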